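What is the barrier of the step `Fc1c(F)c(F)c([C:9]#[N+:2][CH2-:4])c(F)c1F.CCN(C)[C:1]#[N:6]>>CCN(C)[C:1]1=[N:6][CH2:4][N:2]=[C:9]1c1c(F)c(F)c(F)c(F)c1F`, where does it stand among the steps of its class, and what allowance does that class give for a next step?

A pentafluorophenyl ring sits on C9 of the first molecule, and C4 at the far end of that molecule carries two hydrogens. In the second molecule an ethylmethylamino group is attached through its nitrogen to C1, while N6 at the end of the cyano group bears no substituent. As drawn, from left to right, this step is a 1,3-dipolar cycloaddition of a nitrile ylide to a cyano group.

The first molecule is a chain of three atoms, C9, N2 and C4. C9 is triple-bonded to N2, which carries the formal positive charge, and C4 is a methylene end that carries the formal negative charge. The second molecule offers its triple bond between C1 and N6. Two bonds form between the partners. C9-C1 forms and joins the carbon bearing the fluorinated ring to the carbon bearing the amino group. C4-N6 forms and joins the methylene end to the terminal nitrogen of the cyano group. C1-N6 drops to a double bond. What is new in the product is a five-membered ring of C9, C1, N6, C4 and N2, with a carbon-nitrogen double bond at C1, another at C9, and the methylene C4 between the two ring nitrogens. The formal charges are gone.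

Gas phase, electronic energies, barriers from the separated molecules; the geometries come from B3LYP-D3(BJ)/def2-SVP. This step's barrier is 5.1 kcal/mol at B3LYP-D3(BJ)/def2-SVP and 7.1 kcal/mol at ωB97M-V/def2-TZVP: it moves by +2.0 kcal/mol. Of its class 34 steps are computed alike: for them that move has a median of +2.5 kcal/mol, and eight of ten lie between +1.9 kcal/mol and +3.0 kcal/mol: this step lies inside that span. On a next step computed alike the B3LYP-D3(BJ)/def2-SVP barrier and the class's median together estimate the barrier that ωB97M-V/def2-TZVP would give, allowance 0.6 kcal/mol: in the class itself that held for eight of ten or more of the steps. Before anything is added, this step's two barriers stand 2.0 kcal/mol apart; adding the median gives 7.6 kcal/mol and leaves 0.5 kcal/mol: within the allowance. This step is one of the 34 steps counted.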